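On the ketene `CO[C:9](C)=[C:5]=O`, the end carbon C9 carries two groups, a methoxy group and a methyl group. C9 is doubly bonded to the central carbon C5, and C5 is doubly bonded to the ketene's oxygen and bears no other substituent. The second molecule, `COC[CH:7]=[O:6]`, is an aldehyde. Its carbonyl carbon C7 holds one hydrogen and a methoxymethyl group, and its carbonyl oxygen is O6. In that group, one methylene carbon stands between C7 and the methoxy oxygen, whereas the methoxy group of the ketene sits directly on C9. Four atoms are therefore at the centre of the change: C9 and C5 from the ketene, C7 and O6 from the aldehyde.

In the reaction C9-C7 forms and C5-O6 forms, linking the two molecules at both ends, while C9-C5 drops to a single bond and C7-O6 drops to a single bond. The product is `COC[C@@H:7]1[C@@:9](C)(OC)[C:5](=O)[O:6]1`. It contains every atom of the two starting molecules, and nothing is split off. Its ring holds four atoms, three carbons and one oxygen, and it is a lactone. Going round the ring, C7 is bonded to C9, C9 to C5, C5 to O6, and O6 back to C7. C9 is now a ring carbon with four carbon or oxygen neighbours, and it still bears the methoxy and methyl groups. C5 retains the oxygen it had in the ketene, now as the carbonyl oxygen of the lactone. C7 retains its hydrogen and its methoxymethyl group. The aldehyde's former carbonyl oxygen, O6, is the ring oxygen. Neither starting molecule has a stereocentre, and the product as drawn has a defined configuration at both C7 and C9. A card of this reaction's class is counted over 32 reactions that we have computed ourselves, each with a path that joins its two ends; each is, as drawn, a [2+2] cycloaddition of a ketene with a carbonyl compound to a beta-lactone; all of them pair a disubstituted ketene with an aliphatic aldehyde, and vary in the second group, beside methyl, on the ketene's end carbon and in the group on the aldehyde's carbonyl carbon. The level is ωB97M-V/def2-TZVP//B3LYP-D3(BJ)/def2-SVP in the gas phase, the energies are electronic, and a barrier counts from the separated molecules. The card's median barrier is 22.8 kcal/mol, and eight of ten of its barriers lie between 16.3 kcal/mol and 26.7 kcal/mol. As an estimate for a member left out, the median of the others has a mean absolute error of 3.5 kcal/mol; for 25% of the members it lies within two kcal/mol. This reaction's own estimate, made without it, is 22.9 kcal/mol. The calculation gives a barrier of 14.5 kcal/mol. This barrier lies under the lower end of the span in which eight of ten of the card's barriers lie. The estimate missed by 8.4 kcal/mol, too high; that is larger than the card's mean error of 3.5 kcal/mol. At the saddle point, C9-C7: between 2.13 Å and 2.56 Å in eight of ten of the card's reactions, 2.35 Å by the card's estimate, 2.46 Å in the calculation; C5-O6: between 1.66 Å and 2.14 Å in eight of ten of the card's reactions, 1.84 Å by the card's estimate, 1.90 Å in the calculation. By how far its bonds have changed, this is an early transition state.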